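`C[C:5](C)=[S+:7][O-:8].O=C/[CH:2]=[CH:6]/C(F)(F)F`

Two methyl groups sit on C5 of `C[C:5](C)=[S+:7][O-:8]`, and C5 is joined by a double bond to S7, which bears a formal positive charge and holds O8, which bears a formal negative charge. The three atoms C5, S7 and O8 form a chain, and its two ends are C5 and O8. In `O=C/[CH:2]=[CH:6]/C(F)(F)F` a formyl group sits on C2 and a trifluoromethyl group on C6, and these two groups stand trans across the double bond between C2 and C6. Each alkene carbon also carries one hydrogen. The chain and the double bond meet in `C[C:5]1(C)[S:7][O:8][C@H:2](C=O)[C@H:6]1C(F)(F)F`. That product holds a five-membered ring, which runs C5, S7, O8, C2, C6 and back to C5. Reading the drawing atom by atom settles what has to happen. C5 ends up bonded to C6, the carbon with the trifluoromethyl group, so C5-C6 forms. O8 ends up bonded to C2, the carbon with the formyl group, so O8-C2 forms. Both new bonds belong to the same step. C5-S7 drops to a single bond, and C6-C2 drops to a single bond. The formal charges on S7 and O8 are gone in the product as drawn, where S7 has two single bonds, one to C5 and one to O8. The formyl group and the trifluoromethyl group pass into the product unchanged as ring substituents, and C5 keeps both methyl groups. C2 and C6 become ring carbons with a defined configuration in the drawing. At the saddle point the reacting atoms form a ring of five atoms, and this transition state is exo, with the formyl group s-cis to the double bond between C2 and C6. How high is that saddle point? Energies are electronic, at B3LYP-D3(BJ)/def2-SVP; the barrier is counted from the complex of the two partners; each number in a solvent rests on single points at the gas-phase geometries and is set against the gas phase; 0.5 kcal/mol or less counts as about the same. For this step the calculation finds a barrier of 18.3 kcal/mol in the gas phase. With the conductor-like model, acetonitrile raises the barrier by 1.0 kcal/mol; toluene raises it by 0.5 kcal/mol: the second counts as about the same as in the gas phase. With SMD, acetonitrile raises the barrier by 0.5 kcal/mol; toluene raises it by 0.4 kcal/mol: both count as about the same as in the gas phase. For each solvent the two continuum models, the conductor-like one and SMD, give barriers within 0.5 kcal/mol of each other. Charges are IAO charges. The labelled atoms are C5, S7 and O8 of the chain and C2 and C6 of the double bond, and at them C5-C6 and O8-C2 form and C5-S7 and C6-C2 drop to single bonds. Signs aside, the labelled atoms bear 0.40 e less charge at the transition state than at the reactant end of the path. In every 100 steps computed alike whose labelled atoms bear over 0.10 e less charge, signs aside, at the transition state, acetonitrile in the conductor-like model lowers the barrier in 31, raises it in 33 and leaves it about the same in 36: this step belongs to the 33 with the higher barrier; in SMD acetonitrile leaves this step's barrier about the same. A basis as small as def2-SVP describes oxidised sulfur poorly. On the same geometries the more reliable ωB97M-V/def2-TZVP gives this step a gas-phase barrier of 27.2 kcal/mol.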